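Start with the drawing, `C[C:8](C)(O)[CH:9]1[C-:4]=[NH+:7][N:1]=[CH:5]1`, and look at what sits on each reacting atom. C9 is a ring carbon with four single bonds as drawn: one to hydrogen, one to C5, one to C4 and one to C8. C8 lies outside the ring and carries two methyl groups and a hydroxyl group. C4, next to C9, is drawn with a negative formal charge and a double bond to N7, which holds a hydrogen and the positive formal charge. N7 is joined to N1, and N1 is doubly bonded to C5, which closes the five-membered ring back at C9.

Now compare the product, `C[C:8](C)(O)[c:4]1[nH:7][n:1][cH:5][cH:9]1`. Where has the side chain gone? It stands on C4. So C8-C9 breaks and C8-C4 forms, a shift of the whole hydroxy-bearing carbon group from one ring carbon to its neighbour. Which atoms are involved at the saddle point? Just C8, C9 and C4, and there these reacting atoms form a ring of three atoms. The formal charges of the reactant are gone in the drawn product, and C9 keeps its hydrogen.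

Here are the open questions. How high is the climb to that saddle point? How does the value move when the same structures are handed to another level? You need a convention for that, and it is this: what follows is electronic energy at B3LYP-D3(BJ)/def2-SVP in the gas phase wherever nothing else is named, with each barrier counted from the minimum at the reactant end of the path.

Take the barrier at every level in one pass; the calculation gives the following result: keeping the structures of the saddle point and of the minima on both sides as B3LYP-D3(BJ)/def2-SVP gave them, the barrier in electronic energy above the minimum at the reactant end of the path in the gas phase is 30.3 kcal/mol at B3LYP-D3(BJ)/def2-SVP, 31.3 kcal/mol at B3LYP/def2-SVP, 33.9 kcal/mol at M06-2X/def2-TZVP and 35.8 kcal/mol at ωB97M-V/def2-TZVP.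

What does the step give back once the side chain has arrived on C4? With the geometry's own method the calculation gives a -54.4 kcal/mol reaction energy in electronic energy between the minima at the two ends of the path at B3LYP-D3(BJ)/def2-SVP in the gas phase.

Next, you set each barrier against the starting value. For the dispersion term, at B3LYP-D3(BJ)/def2-SVP, in electronic energy, the D3(BJ) dispersion term moves the barrier, counted from the minimum at the reactant end of the path, by 1.0 kcal/mol, which counts as about the same. For the next level in line, in electronic energy in the gas phase, the change from B3LYP-D3(BJ)/def2-SVP to M06-2X/def2-TZVP//B3LYP-D3(BJ)/def2-SVP raises the barrier, counted from the minimum at the reactant end of the path, by 3.6 kcal/mol. And for the remaining one, in electronic energy in the gas phase, the change from B3LYP-D3(BJ)/def2-SVP to ωB97M-V/def2-TZVP//B3LYP-D3(BJ)/def2-SVP raises the barrier, counted from the minimum at the reactant end of the path, by 5.5 kcal/mol.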